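Before anything is claimed, look at what is drawn around the reacting atoms in `C[N+:7](=[CH2:3])[N-:5]C(=O)C(F)(F)F.c1cncc([C:9]#[CH:1])c1>>C[N:7]1[CH2:3][C:9](c2cccnc2)=[CH:1][N:5]1C(=O)C(F)(F)F`. N7 carries a methyl group and the methylene carbon C3, and it bears a formal positive charge. N5 bears a formal negative charge and carries a trifluoroacetyl group. On the other partner, C9 carries the pyridine ring, while C1 has only its hydrogen. What has to change can be read off as well: C3-C9 and N5-C1 form, C3-N7 drops to a single bond and C9-C1 drops to a double bond. The formal charges are gone on the right, and the product holds a five-membered ring.

The step drawn here, read from left to right, is a 1,3-dipolar cycloaddition of an azomethine imine to an alkyne.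

How high should the climb be, judged from the structures alone? The forecaster reasoned that the trifluoroacetyl group would pull negative charge from N5 into the carbonyl. It reasoned that a weaker nucleophile at N5 would raise the barrier. The forecaster judged that a terminal alkyne should react less readily than a strained or activated alkene. It thought that lost conjugation between the dipole and the acyl group would cost something on the way up. And what of the energy of the whole step? The forecaster reasoned that two new bonds should outweigh what the alkyne and the dipole give up. It expected the removal of the formal charges to help and the product double bond to stay conjugated with the acyl group and the pyridine ring.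

What must be fixed before any energy means anything? Unless the sentence names something else, read every energy as electronic energy at ωB97M-V/def2-TZVP on geometries from B3LYP-D3(BJ)/def2-SVP in the gas phase and every barrier as measured from the separated molecules. With that settled, the calculation gives a barrier of 11.5 kcal/mol above the separated molecules, in electronic energy at ωB97M-V/def2-TZVP//B3LYP-D3(BJ)/def2-SVP in the gas phase. As to the climb, the blind forecast of 18.0 kcal/mol for the barrier in electronic energy above the separated molecules at ωB97M-V/def2-TZVP//B3LYP-D3(BJ)/def2-SVP in the gas phase proved 6.5 kcal/mol too high.

But is that the only honest starting point? The calculation also reports a barrier of 19.8 kcal/mol above the complex of the two partners, in electronic energy at ωB97M-V/def2-TZVP//B3LYP-D3(BJ)/def2-SVP in the gas phase. How far apart do the two zeros lie on the method that made the geometries? Counted from the complex of the two partners the barrier in electronic energy at B3LYP-D3(BJ)/def2-SVP in the gas phase is 10.4 kcal/mol higher than counted from the separated molecules. Keep basis-set superposition in mind: with a double-zeta basis, partners that sit close use each other's basis functions, so the complex and the saddle point both come out a few kcal/mol too low relative to the separated molecules.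

A second question remains. Keep every geometry, change only the method for the energy: what moves? With the saddle point and the minima on both sides kept as optimised at B3LYP-D3(BJ)/def2-SVP, the barrier in electronic energy above the separated molecules in the gas phase comes to 7.4 kcal/mol at B3LYP-D3(BJ)/def2-SVP, 12.9 kcal/mol at M06-2X/def2-TZVP, 12.0 kcal/mol at ωB97X-D/6-311+G(d,p), 13.5 kcal/mol at ωB97X-D/def2-TZVP and 11.5 kcal/mol at ωB97M-V/def2-TZVP. And what has each change done, step by step, against the method of the geometries? Going from B3LYP-D3(BJ)/def2-SVP to M06-2X/def2-TZVP//B3LYP-D3(BJ)/def2-SVP, in electronic energy in the gas phase, raises the barrier, counted from the separated molecules, by 5.5 kcal/mol. Likewise, going from B3LYP-D3(BJ)/def2-SVP to ωB97X-D/6-311+G(d,p)//B3LYP-D3(BJ)/def2-SVP, in electronic energy in the gas phase, raises the barrier, counted from the separated molecules, by 4.6 kcal/mol. Going from B3LYP-D3(BJ)/def2-SVP to ωB97X-D/def2-TZVP//B3LYP-D3(BJ)/def2-SVP, in electronic energy in the gas phase, raises the barrier, counted from the separated molecules, by 6.1 kcal/mol.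

Where does the step lead, once the climb is over? The calculation finds a -58.4 kcal/mol reaction energy between the separate, relaxed molecules of the two sides, in electronic energy at ωB97M-V/def2-TZVP//B3LYP-D3(BJ)/def2-SVP in the gas phase. The blind forecast of -45.0 kcal/mol for the reaction energy in electronic energy between the separate, relaxed molecules of the two sides at ωB97M-V/def2-TZVP//B3LYP-D3(BJ)/def2-SVP in the gas phase proved 13.4 kcal/mol too high. The path itself shows a -50.2 kcal/mol reaction energy between the minima at the two ends of the path, in electronic energy at ωB97M-V/def2-TZVP//B3LYP-D3(BJ)/def2-SVP in the gas phase. Beside it stands a -51.3 kcal/mol reaction energy between the minima at the two ends of the path, in electronic energy at B3LYP-D3(BJ)/def2-SVP in the gas phase.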